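Reacting atoms and their neighbours, straight from the drawing: `O=c1o[cH:7][cH:9][cH:2][cH:6]1.CN(C)[CH:4]=[CH2:5]>>CN(C)[C@@H:4]1[C@@H:7]2OC(=O)[C@@H:6]([CH:2]=[CH:9]2)[CH2:5]1`. As drawn, from left to right, this step is a Diels-Alder reaction of a 2-pyrone with an alkene. C7 sits directly on the ring oxygen of the pyrone, and C6 sits directly on the carbonyl carbon of the ring ester. C9 and C2 are the two ring carbons between them, each carrying one hydrogen. The pyrone ring has six members, with the ring oxygen and the carbonyl carbon side by side. On the alkene, C4 carries the dimethylamino group through its nitrogen, and C5 is the unsubstituted methylene end. Two new bonds appear on the product side: C6-C5 forms at the carbonyl side of the ring, and C7-C4 forms at the oxygen side. C6-C2, C9-C7 and C5-C4 each drop to a single bond, while C2-C9 rises to a double bond. No bond is gone outright. The product is one bicyclic molecule with C6 and C7 as bridgeheads, joined by three bridges of two atoms each: the ester oxygen and carbonyl carbon, C2-C9, and C5-C4. The dimethylamino group on C4 now stands next to C7, which bears the ring oxygen, and the methylene C5 stands next to C6, which bears the carbonyl carbon. Each reaction energy is taken between the separate, relaxed molecules of the two sides; both levels are run on one set of geometries, from B3LYP-D3(BJ)/def2-SVP; electronic energies in the gas phase are used throughout. At B3LYP-D3(BJ)/def2-SVP this step's reaction energy is -18.4 kcal/mol; at ωB97M-V/def2-TZVP it is -23.8 kcal/mol; the shift is -5.4 kcal/mol. Over 317 counted steps of this class, the same change of level shifts the reaction energy by -5.2 kcal/mol in the median, by -6.4 kcal/mol to -4.2 kcal/mol in eight of ten; among those counted, this step lies inside that span. For a further step of this class, take 5.2 kcal/mol off the value at B3LYP-D3(BJ)/def2-SVP, and the result estimates that step's reaction energy at ωB97M-V/def2-TZVP, usually to within 1.2 kcal/mol (how far that span reaches from its median); the margin tells how well the one level can stand in for the other in this class, not how accurate either is. Applied to this step, the rule turns -18.4 kcal/mol into -23.6 kcal/mol (less 5.2 kcal/mol); the calculation at ωB97M-V/def2-TZVP has -23.8 kcal/mol, a gap of 0.2 kcal/mol, inside the margin.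

How often such an estimate holds was counted on some computed cases of the class; for further cases it may hold less often.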